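Come to the board and look at this step: `Clc1ccccc1[CH2:8]/[CH:5]=[CH:7]\[CH:3]=[CH:9]/[CH:6]=[CH2:10]>>Clc1ccccc1/[CH:8]=[CH:5]/[CH:7]=[CH:3]\[CH:9]=[CH:6]/[CH3:10]`. What would strike you at a glance? The forecaster thought of the benzylic position at C8. It reasoned that the ring would weaken the bond from C8 to its hydrogen.

Now read the drawing for yourself. C8 carries the chlorophenyl ring and the migrating H8. The chain runs on through C5, C7, C3, C9 and C6 to the methylene end, C10. H8-C8 breaks and H8-C10 forms. C8-C5, C7-C3 and C9-C6 each rise to a double bond. C5-C7, C3-C9 and C6-C10 each drop to a single bond. The step drawn here, read from left to right, is a [1,7]-sigmatropic hydrogen shift.

How high a barrier should you brace for? The forecaster reasoned that the product would place the chain in full conjugation with the ring. It judged that the step should run downhill. It expected both points to bring the barrier down.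

And how would the transition state look? The hydrogen should sit close to midway between C8 and C10. The forecaster expected the breaking bond to be a little shorter than the forming one. It concluded that the transition state should be central.

Now turn to the calculation. The optimised transition state has a single imaginary frequency of 1370i cm-1. What moves in that mode? H8-C8 makes up 48% of the stretching of the two forming and breaking bonds in the imaginary mode, and H8-C10 makes up 52% of the stretching of the two forming and breaking bonds in the imaginary mode.

Start with the bond that breaks. You begin at H8-C8 measuring 1.11 Å at the reactant end of the path. Next comes H8-C8 measuring 1.33 Å at the transition state. The forecast of 1.38 Å for H8-C8 is 0.05 Å longer than the calculated value and counts as a hit.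

What about the bond that forms? The path ends with H8-C10 measuring 1.11 Å at the product end of the path. On the way there you find H8-C10 measuring 1.41 Å at the transition state. The forecast of 1.46 Å for H8-C10 is 0.05 Å longer than the calculated value and counts as a hit. Put the two side by side: H8-C8 at the transition state, 1.33 Å, is shorter than H8-C10, 1.41 Å.

Lengths tell you only part of the story, and you need a second measure. Charges are IAO charges and bond orders are Wiberg bond orders in the IAO basis, at B3LYP-D3(BJ)/def2-SVP. The transition state shows a bond order of 0.48 for H8-C8 at the transition state and a bond order of 0.41 for H8-C10. Expressed as progress, H8-C8 has made 48% of its change in bond order, and H8-C10 has made 44% of its change in bond order. The two forming and breaking bonds have made 46% of their change in bond order on average. The blind forecast that the transition state would be central holds: this is a central transition state. H8-C8 and H8-C10 are about equally far along at the transition state.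

What is the chain doing meanwhile? One set of chain bonds carries a bond order of 1.27 for C8-C5 at the transition state, a bond order of 1.37 for C7-C3 and a bond order of 1.40 for C9-C6. The other set carries a bond order of 1.51 for C5-C7, a bond order of 1.46 for C3-C9 and a bond order of 1.41 for C6-C10.

Look at the charges as well, atom by atom. The moving hydrogen starts with 0.14 e on H8 at the reactant end of the path and carries 0.16 e on H8 at the transition state. For C8 you read -0.24 e on C8 at the reactant end of the path and then -0.20 e on C8 at the transition state. For C10 you read -0.28 e on C10 at the reactant end of the path and then -0.33 e on C10 at the transition state.

That leaves the energies, the question you were asked to brace for. Energies are given in free energy (low modes after Grimme, 1 atm) at ωB97M-V/def2-TZVP//B3LYP-D3(BJ)/def2-SVP in the gas phase, unless something else is named, and a barrier is counted from the reactant at its lowest located minimum. Across the whole step, the two sides are separated by a reaction energy of -4.2 kcal/mol in free energy (low modes after Grimme, 1 atm) between the separate, relaxed molecules of the two sides at ωB97M-V/def2-TZVP//B3LYP-D3(BJ)/def2-SVP in the gas phase. And how high is the climb? The calculation gives a 24.3 kcal/mol barrier in free energy (low modes after Grimme, 1 atm) above the reactant at its lowest located minimum at ωB97M-V/def2-TZVP//B3LYP-D3(BJ)/def2-SVP in the gas phase. The blind forecast of 22.0 kcal/mol for the barrier in free energy (low modes after Grimme, 1 atm) above the reactant at its lowest located minimum at ωB97M-V/def2-TZVP//B3LYP-D3(BJ)/def2-SVP in the gas phase lies 2.3 kcal/mol under the calculated value.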